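`C[C:4](=O)[N:6](O)/[C:8](O)=[CH:5]\N`

The ring of atoms in which the bonds change has four members at the saddle point, C4, N6, C8 and C5, in the step `C[C:4](=O)[N:6](O)/[C:8](O)=[CH:5]\N>>C[C:4](=O)[CH:5](N)/[C:8](O)=[N:6]/O`. What changes in this step is this: a carbon-carbon bond forms, a carbon-nitrogen bond breaks, a carbon-nitrogen single bond becomes a double bond and a carbon-carbon double bond becomes a single bond; the class of this step holds steps that start from one molecule, taken from two public data sets and computed anew, that share one pattern of such changes with it. Of a structure only the changing bonds, and which of them have an atom in common, decide on membership; 10 non-hydrogen atoms is the largest member's size. The reactant is an open-chain molecule built around the nitrogen N6, which carries three substituents: a hydroxyl group, an acetyl group whose carbonyl carbon is C4, and the alkene carbon C8. C4 bears a methyl group and its carbonyl oxygen, and its third bond runs to N6. C8 bears a hydroxyl group of its own and is doubly bonded to C5, the far end of the alkene, which bears an amino group and one hydrogen. As drawn, C4 and C5 have no bond between them; two atoms, N6 and C8, separate them along the chain. The carbonyl carbon C4 changes its partner in this step: N6-C4 breaks and C4-C5 forms. In the same step C8-C5 drops to a single bond and N6-C8 rises to a double bond. The product carries the acetyl group on C5, now a saturated carbon whose neighbours are C4, C8, the amino group and one hydrogen, while C8 and N6, each bearing a hydroxyl group, share the new double bond. Both barriers count from the minimum at the reactant end of the path, at B3LYP-D3(BJ)/def2-SVP, with geometries and harmonic frequencies of that level, as an ideal gas at 298.15 K and 1 atm; in this class one molecule passes through the saddle point. Zero-point energy, thermal enthalpy and entropy all change on the way up; the first two changes, and minus the temperature times the third, make the electronic barrier a free energy of activation. In free energy the barrier of this step reads 46.6 kcal/mol, in electronic energy 46.2 kcal/mol: they differ by the correction, +0.4 kcal/mol. Taken alone the entropy term amounts to +1.9 kcal/mol; with one molecule, translation is kept and rotation nearly so, and what changes is vibration. Counted over 194 of the class's steps, the correction has a median of -1.7 kcal/mol; the middle four fifths reach from -3.4 kcal/mol to -0.6 kcal/mol; the step told here lies over that range. Taking 1.7 kcal/mol off the electronic barrier of each of these steps gave the one in free energy to within 1.7 kcal/mol in at least four cases in five: the margin to keep. What the median correction gives here, 44.5 kcal/mol, misses the computed 46.6 kcal/mol by 2.1 kcal/mol: outside the margin.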